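Trust nothing that is not drawn, and begin with the drawing: `[CH2:9]=[N+:4]=[N-:6].COC[CH:2]=[S:7]>>COC[C@@H:2]1[N:6]=[N:4][CH2:9][S:7]1`. On the left, C9 carries two hydrogens and is double-bonded to N4, the nitrogen with the formal positive charge. N4 is double-bonded in turn to N6, the terminal nitrogen, which has the formal negative charge and carries no other group. In the other reactant, C2 carries one hydrogen and a methoxymethyl group, and S7 is double-bonded to C2 and to nothing else. The oxygen of that group sits one carbon away from C2, and it gains no new bond in the drawing. As drawn, from left to right, this step is a 1,3-dipolar cycloaddition of a diazo compound to a thiocarbonyl group.

Now check the drawing bond by bond. Two bonds form: C9-S7 and N6-C2. C9-N4 drops to a single bond. S7-C2 drops to a single bond. The drawn product has a five-membered ring of one sulfur, two nitrogens and two carbons. Read that ring round: C2 is joined to N6, N6 to N4, N4 to C9, C9 to S7, and S7 back to C2. The methoxymethyl group stays on C2.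

The path itself has to come from the calculation, with its terms pinned down: bond orders are Wiberg bond orders in the IAO basis. Barriers are counted from the complex of the two partners; unless something else is named they are given in electronic energy, in the gas phase, at B3LYP-D3(BJ)/def2-SVP.

Where do C9, S7, N6 and C2 stand near the start of the stretch? At 1% of the stretch of the path in which the bonds change the electronic energy at B3LYP-D3(BJ)/def2-SVP in the gas phase is 1.1 kcal/mol above the complex of the two partners, with C9-S7 at 2.90 Å (bond order 0.09), N6-C2 at 2.66 Å (0.09).

Where does the transition state lie? The transition state comes at 39% of the stretch of the path in which the bonds change.

And how high does it stand? The calculation finds a barrier in electronic energy above the complex of the two partners at B3LYP-D3(BJ)/def2-SVP in the gas phase that comes to 4.3 kcal/mol. Beside it stands a barrier in electronic energy above the complex of the two partners at ωB97M-V/def2-TZVP//B3LYP-D3(BJ)/def2-SVP in the gas phase that comes to 5.7 kcal/mol.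

A place in the stretch is one measure, and a sceptic wants a second. How much of their change in bond order have the two forming bonds made there? The two forming bonds have made 28% of their change in bond order at the transition state, on average: by that measure (under 40% early, over 60% late) it is early; where it lies on the way, in per cent of the stretch, is another measure.

Along the path the bonds change in one stage.

Where do C9-S7 and N6-C2 stand on the far side of the transition state? At 74% of the stretch of the path in which the bonds change the electronic energy at B3LYP-D3(BJ)/def2-SVP in the gas phase is 7.2 kcal/mol below the complex of the two partners, with C9-S7 at 2.12 Å (bond order 0.76), N6-C2 at 1.90 Å (0.69). The point at 74% of that stretch is not the path's end: its energy stands 20.3 kcal/mol above the minimum at the product end of the path. The calculation gives a -27.5 kcal/mol reaction energy in electronic energy between the minima at the two ends of the path at B3LYP-D3(BJ)/def2-SVP in the gas phase.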